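`N#C[C:2]#[N+:6][O-:8].CN(c1ccccc1)[C:3]#[N:1]`

Both reactions start from the same partner, `CN([C:3]#[N:1])c1ccccc1`, with its triple bond N1-C3 and its methyl and phenyl groups on the amine nitrogen. Both also use the same three-atom chain in the other reactant, C2, N6 and O8. In each reaction C2-N1 forms and O8-C3 forms, and a ring of five atoms closes. The triple bonds C2-N6 and N1-C3 of the two reactants end up as bonds of that ring.

The cyano member runs as `N#C[C:2]#[N+:6][O-:8].CN(c1ccccc1)[C:3]#[N:1]>>CN(c1ccccc1)[c:3]1[o:8][n:6][c:2](C#N)[n:1]1`. The bromo member runs as `Br[C:2]#[N+:6][O-:8].CN(c1ccccc1)[C:3]#[N:1]>>CN(c1ccccc1)[c:3]1[o:8][n:6][c:2](Br)[n:1]1`.

What differs between the two? Only the group on C2: a cyano group in `N#C[C:2]#[N+:6][O-:8]`, a bromine atom in `[O-:8][N+:6]#[C:2]Br`. The change therefore sits directly on a reacting atom. C2 is one of the atoms that gain a bond, and C2-N1 forms on it. Two questions are open. What does this exchange do to the barrier? And what do the two transition states look like, side by side?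

Take the barrier. Unless something else is named, an energy here is an electronic energy at ωB97M-V/def2-TZVP on geometries from B3LYP-D3(BJ)/def2-SVP in the gas phase and a barrier is counted from the separated molecules. In the calculation, going from the cyano member to the bromo member lowers the barrier in electronic energy above the separated molecules at ωB97M-V/def2-TZVP//B3LYP-D3(BJ)/def2-SVP in the gas phase by 2.3 kcal/mol, from 13.8 kcal/mol to 11.5 kcal/mol.

Now the transition states. The group stands on C2. The bond to ask about is C2-N1, and then O8-C3: how far has each come in either member? By bond order is meant the Wiberg bond order in the IAO basis, at B3LYP-D3(BJ)/def2-SVP. Where on the path do the two saddle points lie? In the optimised structures, the transition state is early in both members.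

And the two new bonds, one at a time? Computed bond orders settle this: the two members are about the same in the mean share of their change in bond order that the two forming bonds have made, the share of its change in bond order that C2-N1 has made and the share of its change in bond order that O8-C3 has made, all at the transition state.

How evenly do the two new bonds change within each member? Here the pair parts company: the synchronicity at the transition state of the cyano member, 0.61, is smaller than that at the transition state of the bromo member, 0.75.

Where does each step end? The cyano member arrives at `CN(c1ccccc1)c1nc(C#N)no1`, and the bromo member arrives at `CN(c1ccccc1)c1nc(Br)no1`. For these two ends, the calculation has it that the reaction energy in electronic energy between the separate, relaxed molecules of the two sides at ωB97M-V/def2-TZVP//B3LYP-D3(BJ)/def2-SVP in the gas phase for the cyano member, -66.0 kcal/mol, is higher than that for the bromo member, -72.0 kcal/mol.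

One question remains: how far does the effect on the barrier hang on the level of theory? The geometry's own level supplies the second pair of values: the barrier in electronic energy above the separated molecules at B3LYP-D3(BJ)/def2-SVP in the gas phase for the cyano member, 11.0 kcal/mol, is higher than that for the bromo member, 7.7 kcal/mol.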